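The forecaster pictured first a borane already seated on the carbonyl oxygen. The step as drawn is `CC(C)(C)c1cccc([CH:4]=[O+:8][BH3-:3])c1>>CC(C)(C)c1cccc([CH2:4][O:8][BH2:3])c1`. As drawn, from left to right, this step is a hydride shift from boron to carbon in the Lewis adduct of a borane and a carbonyl compound. Each side is a single molecule, and no partner enters or leaves. On the left, B3 carries H3 and is bonded to O8, with a formal negative charge on B3 and a formal positive charge on O8. O8 is doubly bonded to C4, and C4 stands on a benzene ring that bears a tert-butyl group in the meta position. On the right, the former H3 sits on C4. H3-C4 forms, B3-H3 breaks, and C4-O8 drops to a single bond. The benzene ring and the tert-butyl group stand outside these drawn changes.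

The forecaster reasoned that the migrating hydrogen would carry negative charge with it. It reasoned too that the cationic oxygen would already have polarized C4, and that the hydrogen would have only a short distance to travel. The forecaster argued that conjugation of the aryl group with C4 would resist loss of the double bond and raise the barrier slightly. It assumed that the meta tert-butyl group would nudge the barrier upward by a small amount. From these effects the forecaster inferred a single figure for the climb above the adduct. The B3-H3 bond was expected to stretch somewhat beyond its normal length at the transition state. H3-C4 was expected to remain noticeably longer than a finished bond, and the forecaster gave both bonds one and the same length. Comparable development of the two bonds and a step exothermic but not extremely so should place the transition state centrally between reactant and product.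

Now the calculation. Energies are given in electronic energy at PBE0-D3(BJ)/def2-TZVP//B3LYP-D3(BJ)/def2-SVP in the gas phase, unless something else is named, and a barrier is counted from the reactant at its lowest located minimum. Likewise, the bond orders are of Wiberg's kind, in the IAO basis and the charges are IAO charges, at B3LYP-D3(BJ)/def2-SVP. The overall energy of the step comes into view at once: the two ends differ by a reaction energy of -30.3 kcal/mol in electronic energy between the separate, relaxed molecules of the two sides at PBE0-D3(BJ)/def2-TZVP//B3LYP-D3(BJ)/def2-SVP in the gas phase.

How high is the climb to the saddle point? The surrounding medium is one part of that question. Going from the gas phase to the SMD (solvation model based on density) continuum model of toluene at B3LYP-D3(BJ)/def2-SVP, in electronic energy, raises the barrier, counted from the reactant at its lowest located minimum, by 1.6 kcal/mol. Going from the gas phase to the SMD (solvation model based on density) continuum model of acetonitrile at B3LYP-D3(BJ)/def2-SVP, in electronic energy, raises the barrier, counted from the reactant at its lowest located minimum, by 3.5 kcal/mol. The choice of method is the other part. Keeping the structures of the saddle point and of the minima on both sides as B3LYP-D3(BJ)/def2-SVP gave them, the barrier in electronic energy above the reactant at its lowest located minimum in the gas phase is 16.1 kcal/mol at B3LYP-D3(BJ)/def2-SVP, 16.5 kcal/mol at B3LYP/6-31G(d), 14.3 kcal/mol at ωB97X-D/6-311+G(d,p), 15.2 kcal/mol at ωB97X-D/def2-SVP and 13.1 kcal/mol at PBE0-D3(BJ)/def2-TZVP. The blind forecast of 10.0 kcal/mol for the barrier in electronic energy above the reactant at its lowest located minimum at PBE0-D3(BJ)/def2-TZVP//B3LYP-D3(BJ)/def2-SVP in the gas phase was 3.1 kcal/mol too low.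

Where does the migrating hydrogen stand at the saddle point? For the bond being made, the optimised structure has an H3-C4 distance of 1.97 Å at the transition state, and the path ends with an H3-C4 distance of 1.10 Å at the product end of the path. The blind forecast of 1.40 Å for H3-C4 at the transition state was 0.57 Å too short. The bond being given up starts the path with a B3-H3 distance of 1.23 Å at the reactant end of the path and reaches a B3-H3 distance of 1.26 Å at the transition state. The forecast of 1.40 Å for B3-H3 was 0.14 Å too long.

What motion carries the system across? The saddle point has a single imaginary frequency of 291i cm-1. In that motion, H3-C4 makes up 98% of the stretching of the two forming and breaking bonds in the imaginary mode, and B3-H3 makes up 2% of the stretching of the two forming and breaking bonds in the imaginary mode. Along the path the bonds change in one stage.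

The charges on the three atoms at the centre of the step can be read in pairs. The carbon runs from 0.25 e on C4 at the reactant end of the path to 0.29 e on C4 at the transition state. The boron runs from -0.25 e on B3 at the reactant end of the path to -0.19 e on B3 at the transition state. The migrating hydrogen runs from -0.06 e on H3 at the reactant end of the path to -0.01 e on H3 at the transition state.

How far have the bonds come at the saddle point? The two bonds to the hydrogen show a bond order of 0.10 for H3-C4 and a bond order of 0.81 for B3-H3. The two bonds to the oxygen show a bond order of 1.38 for C4-O8 and a bond order of 0.62 for B3-O8. As a share of the whole change, H3-C4 has made 10% of its change in bond order, and B3-H3 has made 17% of its change in bond order. On average the two forming and breaking bonds stand at 14% of their change in bond order, with a synchronicity of 0.77 at the transition state. The blind forecast that the transition state would be central does not hold: this is an early transition state.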